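A: Take `O=[C:5]1[CH2:9][C@:6](c2ccccn2)(C(F)(F)F)[O:2]1>>O=[C:5]=[O:2].FC(F)(F)[C:6](c1ccccn1)=[CH2:9]`. Two bonds break, C9-C5 and C6-O2, and no atom gains a new neighbour; C9-C6 rises to a double bond and O2-C5 rises to a double bond.

B: What is the starting structure as drawn?

A: The reactant, `O=C1C[C@](c2ccccn2)(C(F)(F)F)O1`, is a four-membered lactone: one ring oxygen, one carbonyl carbon, one methylene carbon and one quaternary carbon.

B: Put the labels on those atoms.

A: In `O=[C:5]1[CH2:9][C@:6](c2ccccn2)(C(F)(F)F)[O:2]1`, C5 is the carbonyl carbon, C9 is the methylene carbon between C5 and C6, and O2 is the ring oxygen that links C6 back to C5. C6 bears the trifluoromethyl group and a pyridine ring, joined through the carbon next to the ring nitrogen.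

B: Walk me round the ring, then. Does any ring bond stay as drawn?

A: None does. C9-C5 breaks, C9-C6 rises to a double bond, C6-O2 breaks, and O2-C5 rises to a double bond. The two bonds that break share no atom.

B: Where do the atoms end up?

A: C5 and O2 leave with the carbonyl oxygen as carbon dioxide, `O=C=O`. C9 and C6 stay with the two substituents as the alkene `[CH2:9]=[C:6](c1ccccn1)C(F)(F)F`, which has its methylene end at C9.

B: And the stereocentre?

A: C6 carries four different substituents in the reactant, so it is a stereocentre there. In the alkene, C6 has three neighbours and the stereocentre is gone. The bonds inside the pyridine ring and the trifluoromethyl group stay as drawn.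

B: How high is this step?

A: Energies are electronic, at B3LYP-D3(BJ)/def2-SVP; the barrier is counted from the minimum at the reactant end of the path; each number in a solvent rests on single points at the gas-phase geometries and is set against the gas phase; 0.5 kcal/mol or less counts as about the same.

B: For this step the calculation gives a barrier of 38.6 kcal/mol in the gas phase.

A: Acetonitrile lowers the barrier by 3.1 kcal/mol in the conductor-like model and lowers it by 2.8 kcal/mol in SMD.

B: Toluene lowers the barrier by 1.5 kcal/mol in the conductor-like model and lowers it by 1.4 kcal/mol in SMD.

A: Acetonitrile leaves the barrier 1.6 kcal/mol below where toluene leaves it, both in the conductor-like model.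

B: By charge is meant the IAO charge.

A: The labelled atoms are the carbonyl carbon C5, the ring oxygen O2, the substituted ring carbon C6 and the methylene carbon C9; at them C9-C5 and C6-O2 break, while C9-C6 and O2-C5 rise to double bonds.

B: At the transition state the labelled atoms bear 0.21 e more charge, signs aside, than at the reactant end of the path.

A: Of every 100 steps computed alike whose labelled atoms bear over 0.10 e more charge, signs aside, at the transition state, acetonitrile in the conductor-like model lowers the barrier in 73, leaves it about the same in 20 and raises it in 7: this step is one of the 73 with the lower barrier; in SMD acetonitrile lowers this step's barrier. This step's gas-phase barrier is better taken from ωB97M-V/def2-TZVP, which on the same geometries gives 47.1 kcal/mol.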